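`C[C:9]1(C)[CH:3]=[C:8](c2c(F)c(F)c(F)c(F)c2F)[CH:5]=[CH:6][S:4]1`

I start with what stays the same. Both reactions begin from a six-membered ring of one sulfur and five carbons. C9 carries two methyl groups and is bonded to S4. Here is the ring with its substituent, and the open chain it becomes: `C[C:9]1(C)[CH:3]=[C:8](c2c(F)c(F)c(F)c(F)c2F)[CH:5]=[CH:6][S:4]1>>C[C:9](C)=[CH:3]/[C:8](c1c(F)c(F)c(F)c(F)c1F)=[CH:5]\[CH:6]=[S:4]`. The other reactant is `CC1(C)C=C(c2cc(F)cc(F)c2)C=CS1`.

I read the bonds off the drawing. S4-C9 breaks, and that is the one bond lost. The ring opens. C3-C8 drops to a single bond, and C5-C6 drops to a single bond. C9-C3 rises to a double bond. C8-C5 rises to a double bond. S4-C6 rises to a double bond. All of this is common to both reactions.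

Now the one change. The group on C8 is pentafluorophenyl in one reaction and 3,5-difluorophenyl in the other. C8 is neither end of the breaking bond. C3 stands between C8 and C9. C8 does belong to two of the bonds that change order, C3-C8 and C8-C5.

I have four questions. What does this swap do to the barrier? How far has S4-C9 come at the transition state? What charge sits on S4 and on C9 there? Where does the step end in each member?

I take the barrier now. The setting, unless another is named: electronic energy, ωB97M-V/def2-TZVP//B3LYP-D3(BJ)/def2-SVP, the gas phase; a barrier is measured from the reactant at its lowest located minimum. I set the two members side by side in the calculation, and from the 3,5-difluorophenyl member to the pentafluorophenyl member the barrier in electronic energy above the reactant at its lowest located minimum at ωB97M-V/def2-TZVP//B3LYP-D3(BJ)/def2-SVP in the gas phase goes up by 1.6 kcal/mol, from 30.2 kcal/mol to 31.8 kcal/mol.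

Next I look inside each transition state. The bond orders are of Wiberg's kind, in the IAO basis and the charges are IAO charges, at B3LYP-D3(BJ)/def2-SVP. The breaking bond is my next stop, with the two atoms at its ends. The two members are about the same in the share of its change in bond order that S4-C9 has made, the charge on S4 and the charge on C9, all at the transition state. Where on the path do the two saddle points sit? The transition state is late in both members.

I move on to the end of the step. Each open chain now ends in a carbon-sulfur double bond, and C9 is joined to C3 by a double bond. What energy does the calculation give for reaching that chain? The reaction energy in electronic energy between the reactant and the product, each at its lowest located minimum at ωB97M-V/def2-TZVP//B3LYP-D3(BJ)/def2-SVP in the gas phase for the pentafluorophenyl member, 19.6 kcal/mol, is higher than that for the 3,5-difluorophenyl member, 18.0 kcal/mol.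

One check remains. What does the calculation give for the barrier at the level of the geometries? The barrier in electronic energy above the reactant at its lowest located minimum at B3LYP-D3(BJ)/def2-SVP in the gas phase for the pentafluorophenyl member, 23.5 kcal/mol, is higher than that for the 3,5-difluorophenyl member, 21.6 kcal/mol.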